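`CS(=O)(=O)n1[cH:7][cH:8][cH:4][cH:3]1.FC(F)[CH:5]=[O:9]`

The sulfonyl group sits on the ring nitrogen, next to C3 and C7, and the difluoromethyl group sits on the aldehyde carbon C5: `CS(=O)(=O)n1[cH:7][cH:8][cH:4][cH:3]1.FC(F)[CH:5]=[O:9]>>CS(=O)(=O)N1[C@H:7]2[CH:8]=[CH:4][C@@H:3]1[O:9][C@H:5]2C(F)F`. As drawn, from left to right, this step is a hetero-Diels-Alder reaction of a diene with a heterodienophile. Two bonds form, C7-C5 and C3-O9. C8-C4 rises to a double bond, while C7-C8 and C4-C3 drop to single bonds, and C5-O9 drops to a single bond. The product is a bridged bicycle with the sulfonylated nitrogen as a one-atom bridge. The reacting atoms form a ring of six atoms at the transition state, exo as to the difluoromethyl group.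

The forecaster reasoned that the pyrrole ring would be a reluctant partner because it would have to give up the stabilisation of its ring. It reasoned that the sulfonyl group would weaken that stabilisation and would lower the barrier. The forecaster argued that the difluoromethyl group would make C5 strongly electrophilic and would lower the barrier further. The forecaster judged that a carbonyl partner would gain less than an all-carbon partner. It reasoned that the loss of ring stabilisation would nearly cancel the gain from turning two pi bonds into two sigma bonds. It expected the product to lie below the separated molecules.

For the heights that follow, unless something else is named, barriers are counted from the separated molecules and given in electronic energy, in the gas phase, at ωB97M-V/def2-TZVP//B3LYP-D3(BJ)/def2-SVP. The step carries a barrier that comes to 23.6 kcal/mol in electronic energy above the separated molecules at ωB97M-V/def2-TZVP//B3LYP-D3(BJ)/def2-SVP in the gas phase. As for the height of the climb, the blind forecast of 22.0 kcal/mol for the barrier in electronic energy above the separated molecules at ωB97M-V/def2-TZVP//B3LYP-D3(BJ)/def2-SVP in the gas phase came out 1.6 kcal/mol too low, which counts as a hit.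

Now the other kinds of energy for the same saddle point. Next in line stands a barrier that comes to 25.9 kcal/mol in electronic energy with zero-point energy above the separated molecules at ωB97M-V/def2-TZVP//B3LYP-D3(BJ)/def2-SVP in the gas phase. Enthalpy gives a barrier that comes to 24.8 kcal/mol in enthalpy above the separated molecules at ωB97M-V/def2-TZVP//B3LYP-D3(BJ)/def2-SVP in the gas phase. Free energy comes in with a barrier that comes to 40.3 kcal/mol in free energy (harmonic, 1 atm) above the separated molecules at ωB97M-V/def2-TZVP//B3LYP-D3(BJ)/def2-SVP in the gas phase. The treatment of low modes after Grimme places each vibration's entropy between that of a harmonic oscillator and that of a free rotor, the softer the vibration the closer to the rotor, and it leaves zero-point energy and enthalpy harmonic. This treatment gives a barrier that comes to 40.5 kcal/mol in free energy (low modes after Grimme, 1 atm) above the separated molecules at ωB97M-V/def2-TZVP//B3LYP-D3(BJ)/def2-SVP in the gas phase. At the molar standard state the harmonic treatment has a barrier that comes to 38.5 kcal/mol in free energy (harmonic, 1 M) above the separated molecules at ωB97M-V/def2-TZVP//B3LYP-D3(BJ)/def2-SVP in the gas phase, and the treatment after Grimme has a barrier that comes to 38.6 kcal/mol in free energy (low modes after Grimme, 1 M) above the separated molecules at ωB97M-V/def2-TZVP//B3LYP-D3(BJ)/def2-SVP in the gas phase.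

The separated molecules are one starting point, and the complex of the two partners is the other. From that complex the calculation shows a barrier that comes to 28.7 kcal/mol in electronic energy above the complex of the two partners at ωB97M-V/def2-TZVP//B3LYP-D3(BJ)/def2-SVP in the gas phase. The same complex, with the low modes treated after Grimme, shows a barrier that comes to 31.4 kcal/mol in free energy (low modes after Grimme, 1 atm) above the complex of the two partners at ωB97M-V/def2-TZVP//B3LYP-D3(BJ)/def2-SVP in the gas phase. A second look at the gap between the two zeros comes next. Counted from the complex of the two partners the barrier in electronic energy at B3LYP-D3(BJ)/def2-SVP in the gas phase is 9.9 kcal/mol higher than counted from the separated molecules. The depth of the complex is no sharp number here: in a double-zeta basis close partners borrow each other's basis functions, and that lowers both the complex and the transition state by a few kcal/mol against the separated molecules.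

Now to where the step leads. The step has a reaction energy that comes to 2.2 kcal/mol in electronic energy between the separate, relaxed molecules of the two sides at ωB97M-V/def2-TZVP//B3LYP-D3(BJ)/def2-SVP in the gas phase. The path has a reaction energy that comes to 11.2 kcal/mol in electronic energy between the minima at the two ends of the path at ωB97M-V/def2-TZVP//B3LYP-D3(BJ)/def2-SVP in the gas phase. The same path also has a reaction energy that comes to 18.0 kcal/mol in electronic energy between the minima at the two ends of the path at B3LYP-D3(BJ)/def2-SVP in the gas phase. The blind forecast of -4.0 kcal/mol for the reaction energy in electronic energy between the separate, relaxed molecules of the two sides at ωB97M-V/def2-TZVP//B3LYP-D3(BJ)/def2-SVP in the gas phase came out 6.2 kcal/mol too low.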